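One group changes between our two structures, and everything else stays put. On the board we write the trifluoromethyl member, `CC[N+:7](=[CH2:3])[C-:1](C#N)[C:5](C(F)(F)F)=[O:2]`, and beside it the cyclobutyl member, `CC[N+:7](=[CH2:3])[C-:1](C#N)[C:5](C1CCC1)=[O:2]`; the group on C5 is the whole difference. Let us draw the step out for the first of them: `CC[N+:7](=[CH2:3])[C-:1](C#N)[C:5](C(F)(F)F)=[O:2]>>CC[N:7]1[CH2:3][O:2][C:5](C(F)(F)F)=[C:1]1C#N`. The cyano group stays on C1 and the ethyl group stays on N7 from one end of the arrow to the other. Reading the two ends, C3-O2 forms and closes the ring through N7, C1 and C5. N7-C3 drops to a single bond, C5-O2 drops to a single bond, and C1-C5 rises to a double bond. The cyclobutyl member runs through the same bond changes.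

Where does our change sit? The varied group stands on C5, and C5 is bonded directly to O2, one end of the new bond. C1-C5 and C5-O2 both run through that carbon as well. A few things stand open. What does the swap do to the barrier? How long is the new bond at each saddle point? What charge do its two ends carry there? And where does each member end up?

We take the barrier first. Unless the sentence names something else, read every energy as electronic energy at ωB97M-V/def2-TZVP on geometries from B3LYP-D3(BJ)/def2-SVP in the gas phase and every barrier as measured from the reactant at its lowest located minimum. In the calculation, going from the trifluoromethyl member to the cyclobutyl member lowers the barrier in electronic energy above the reactant at its lowest located minimum at ωB97M-V/def2-TZVP//B3LYP-D3(BJ)/def2-SVP in the gas phase by 1.4 kcal/mol, from 8.6 kcal/mol to 7.2 kcal/mol.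

Now each saddle point. The bond orders are of Wiberg's kind, in the IAO basis and the charges are IAO charges, at B3LYP-D3(BJ)/def2-SVP. C3-O2 is the one bond that forms as drawn, and O2 is the atom joined to C5. How long is that bond at each saddle point? C3-O2 at the transition state of the trifluoromethyl member, 1.97 Å, is shorter than that bond at the transition state of the cyclobutyl member, 2.01 Å. As for the position along the path, the transition state is early in both members.

Next come the two ends of the new bond. We begin with the oxygen, the atom joined to C5: the charge on O2 at the transition state of the trifluoromethyl member, -0.42 e, is more positive than that at the transition state of the cyclobutyl member, -0.45 e. At the carbon end, the charge on C3 at the transition state of the trifluoromethyl member, 0.00 e, and that at the transition state of the cyclobutyl member, -0.02 e, are about the same.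

Where does the step land? The products are `CC[N:7]1[CH2:3][O:2][C:5](C(F)(F)F)=[C:1]1C#N` and `CC[N:7]1[CH2:3][O:2][C:5](C2CCC2)=[C:1]1C#N`, each with C1 and C5 joined by a double bond inside the ring. The reaction energy in electronic energy between the reactant and the product, each at its lowest located minimum at ωB97M-V/def2-TZVP//B3LYP-D3(BJ)/def2-SVP in the gas phase for the trifluoromethyl member, -6.3 kcal/mol, is higher than that for the cyclobutyl member, -8.8 kcal/mol.

We close on the method that supplied the geometries, where the barrier in electronic energy above the reactant at its lowest located minimum at B3LYP-D3(BJ)/def2-SVP in the gas phase for the cyclobutyl member, 9.1 kcal/mol, is lower than that for the trifluoromethyl member, 10.2 kcal/mol.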